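Let us put the bonds on the board, with the reaction as drawn: `c1cc([C:13]2=[CH:4][CH2:8][CH2:10][CH:3]=[CH:1]2)ccn1.Cl[C:11]#[CH:6]>>c1cc(-[c:13]2[cH:1][cH:3][cH:10][cH:8][cH:4]2)ccn1.Cl[CH:11]=[CH2:6]`. H8-C8 and C10-H10 break; H8-C6 and H10-C11 form. Counted on the drawing, that makes two bonds that form and two that break, and every one of the four involves a hydrogen. The step drawn here, read from left to right, is a transfer of two hydrogens from a cyclohexadiene to an alkyne, drawn as one step.

Now we read the left side slowly. `[CH:3]1=[CH:1][C:13](c2ccncc2)=[CH:4][CH2:8][CH2:10]1` holds a six-membered ring, with C13, C4, C8, C10, C3 and C1 in turn, double bonds at C13-C4 and C3-C1, and the pyridine ring on C13. C8 and C10 are the two neighbouring saturated carbons, and each gives up one hydrogen: H8 from C8, H10 from C10. The other molecule, `[CH:6]#[C:11]Cl`, has a triple bond between C6 and C11, with chlorine on C11 and a hydrogen on C6. H8 goes to C6 and H10 goes to C11, so each alkyne carbon takes one hydrogen. Chlorine stays on C11 in the drawing.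

On the right side, the ring of `[cH:10]1[cH:3][cH:1][c:13](-c2ccncc2)[cH:4][cH:8]1` is a benzene ring, still joined to the pyridine ring at C13, and C8-C10 gains double-bond character. The alkyne has become `[CH2:6]=[CH:11]Cl`, with a double bond between C6 and C11.

Two notes go up on the board. Here is the first: what follows is electronic energy at B3LYP-D3(BJ)/def2-SVP in the gas phase, with each barrier counted from the complex of the two partners, wherever nothing else is named. The second is for the bonds: the bond orders are of Wiberg's kind, in the IAO basis.

We begin the walk by looking at H8 and H10 in the calculation: 5% into the stretch of the path in which the bonds change, the electronic energy at B3LYP-D3(BJ)/def2-SVP in the gas phase stands at 16.3 kcal/mol above the complex of the two partners; H8-C6 is 1.90 Å long (bond order 0.06), H10-C11 is 1.96 Å long (0.05), H8-C8 is 1.10 Å long (0.87), C10-H10 is 1.10 Å long (0.89). Our eyes stay on these two hydrogens.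

How high is the top of the path? The calculation gives a 27.3 kcal/mol barrier in electronic energy above the complex of the two partners at B3LYP-D3(BJ)/def2-SVP in the gas phase. Beside it stands a 36.6 kcal/mol barrier in electronic energy above the complex of the two partners at ωB97M-V/def2-TZVP//B3LYP-D3(BJ)/def2-SVP in the gas phase.

Where does the transition state lie on the way? 44% of the stretch of the path in which the bonds change lies before the transition state.

And how far have the bond changes come there? Judged by how far the bond changes have come at the transition state, 31% on average (under 40% early, over 60% late), the transition state is early; the per cent of the stretch says where it lies on the way, which is another measure.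

Do the two new bonds, H8-C6 and H10-C11, change together or one after the other? Along the path H8-C6 and H10-C11 change together.

And the two bonds that break, H8-C8 and C10-H10? Along the path H8-C8 and C10-H10 change together.

How do those two stand against each other at the saddle point? C10-H10 and H8-C8 are about equally far along at the transition state. The path runs in one stage.

Now we return to C6 and C11 and to the same four bonds: 74% into the stretch of the path in which the bonds change, the electronic energy at B3LYP-D3(BJ)/def2-SVP in the gas phase stands at 13.8 kcal/mol below the complex of the two partners; H8-C6 is 1.10 Å long (bond order 0.84), H10-C11 is 1.09 Å long (0.82), H8-C8 is 1.73 Å long (0.09), C10-H10 is 1.66 Å long (0.11). At 74% of that stretch the path is not yet at its end: the energy there lies 48.3 kcal/mol above the minimum at the product end of the path. Over the full path we arrive at a reaction energy of -62.1 kcal/mol in electronic energy between the minima at the two ends of the path at B3LYP-D3(BJ)/def2-SVP in the gas phase.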